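`C[CH:5]1[NH:9][CH2:3][CH:4](O)[CH:7]1N>>C[CH-:5][NH+:9]=[CH2:3].N/[CH:7]=[CH:4]\O` Which ring carbon of the pyrrolidine, the methylene beside nitrogen or one of the three substituted carbons, becomes more negative than any other on the way to the transition state?

As drawn, `C[CH:5]1[NH:9][CH2:3][CH:4](O)[CH:7]1N` is a saturated five-membered ring of one nitrogen and four carbons, bearing a methyl, an amino and a hydroxyl group. It divides into the ylide `C[CH-:5][NH+:9]=[CH2:3]` and the alkene `N/[CH:7]=[CH:4]\O`: C7-C5 breaks and C4-C3 breaks. For the alkene and the ylide, where the path ends, the product molecules lie side by side in one complex.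

Reactant end of the path, transition state, product end: in that order, the labelled atoms' IAO charges, at B3LYP-D3(BJ)/def2-SVP, in e: C5 0.00, -0.13, -0.20; C7 -0.04, -0.18, -0.15; C4 0.09, 0.06, 0.07; C3 -0.14, -0.30, -0.41; N9 -0.41, -0.13, -0.08. C3 is the unsubstituted ring methylene, bonded to the ring nitrogen on one side and to the hydroxyl-bearing carbon on the other, and among the labelled atoms C3 has become more negative by 0.16 e on the way to the transition state, more than any other. N9 is the ring nitrogen, which keeps its hydrogen and both of its carbon neighbours in the ylide and is drawn there with the positive formal charge; on the way to the transition state N9 has become more positive by 0.28 e: the largest such shift among the labelled atoms. By the transition state the larger part of the shift in charge on the labelled atoms has taken place.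

Bond by bond, the Wiberg order (IAO basis, at B3LYP-D3(BJ)/def2-SVP) at the reactant end of the path, the transition state, the product end: C7-C5 0.95, 0.24, 0.00; C4-C3 0.97, 0.27, 0.00; C5-N9 1.01, 1.33, 1.41; C4-C7 0.96, 1.54, 1.81; C3-N9 1.01, 1.30, 1.38. C4-C3 joins the methylene to the carbon that carries the hydroxyl group. C4-C3 makes up 60% of the stretching of the two breaking bonds in the transition state's imaginary mode (372i cm-1): the largest share. Reactant end of the path, transition state, product end: in that order, the sum of the Wiberg orders of the changing bonds that end at one atom: C3 (C4-C3 and C3-N9): 1.98, 1.57, 1.38, the transition state's neither the lowest nor the highest of the three by as much as 0.10; N9 (C5-N9 and C3-N9): 2.02, 2.63, 2.79, the transition state's neither the lowest nor the highest of the three by as much as 0.10.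

For the cleavage of the pyrrolidine ring into ylide and alkene the calculation gives a 75.1 kcal/mol barrier in electronic energy above the minimum at the reactant end of the path at ωB97M-V/def2-TZVP//B3LYP-D3(BJ)/def2-SVP in the gas phase.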